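Two bonds have to go in `O=[C:7]1[CH2:4][CH2:1][N:5]1C1CCC1>>O=[C:7]=[N:5]C1CCC1.[CH2:4]=[CH2:1]`: C4-C7 breaks and C1-N5 breaks. C4-C1 rises to a double bond, and N5-C7 rises to a double bond. No bond forms between atoms that are apart in the reactant, and the whole change is a matter of these four bonds.

The reactant `O=[C:7]1[CH2:4][CH2:1][N:5]1C1CCC1` is a beta-lactam. Its ring holds four atoms: the carbonyl carbon C7, the methylene carbons C4 and C1, and the nitrogen N5. Walking round the ring, C7 is joined to C4, C4 to C1, C1 to N5, and N5 back to C7. The nitrogen also carries a cyclobutyl group, a second four-membered ring, and no bond of that group changes in this step.

The two bonds that break, C4-C7 and C1-N5, stand opposite each other in the ring, so the ring splits into two fragments of two ring atoms each. One fragment holds C4 and C1, which leave as ethene, `C=C`, each carbon with its two hydrogens. The other holds N5 and C7, which stay with the oxygen and the cyclobutyl group as the isocyanate `O=C=NC1CCC1`.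

The neighbours of each atom can be counted off the drawings. In the reactant N5 is bonded to three atoms: C1, C7 and one carbon of the cyclobutyl group. In the isocyanate N5 is bonded to two, C7 and that same carbon. C7 goes from three neighbours, the oxygen, C4 and N5, to two, and carries two double bonds in the product, one to the oxygen and one to N5. All species are neutral, and no atom bears a formal charge as drawn. One molecule enters the step and two leave it.

Energies are electronic, at B3LYP-D3(BJ)/def2-SVP; the barrier is counted from the minimum at the reactant end of the path; each number in a solvent rests on single points at the gas-phase geometries and is set against the gas phase; 0.5 kcal/mol or less counts as about the same. The calculation finds a barrier of 58.1 kcal/mol in the gas phase. With the conductor-like model, acetonitrile raises the barrier by 1.2 kcal/mol; toluene raises it by 0.6 kcal/mol. With SMD, acetonitrile raises the barrier by 1.6 kcal/mol; toluene raises it by 1.4 kcal/mol. Between the conductor-like model and SMD the barrier differs most for toluene: by 0.8 kcal/mol, SMD's being the higher. Charges are IAO charges. The labelled atoms are the four ring atoms of the reactant as drawn, C7, C4, C1 and N5: C4-C7 breaks, C1-N5 breaks, C4-C1 rises to a double bond and N5-C7 rises to a double bond. The labelled atoms bear 0.28 e more charge, whatever its sign, at the transition state than at the reactant end of the path. Of every 100 steps computed alike whose labelled atoms bear over 0.10 e more charge, signs aside, at the transition state, acetonitrile in the conductor-like model lowers the barrier in 64, leaves it about the same in 20 and raises it in 16: this step is one of the 16 with the higher barrier; in SMD acetonitrile raises this step's barrier.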